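Let us start with what is drawn on the board: the diazo compound `COC(=O)[C:7](C)=[N+:9]=[N-:8]` and the alkyne `C[C:5]#[C:4]C(F)(F)F`. We go along the dipole atom by atom. C7 carries a methyl group and the ester group, and it is double-bonded to N9, which bears the formal positive charge. N8 is the terminal atom, with the formal negative charge, and it carries no substituent. N9 sits between the two. In the alkyne, C4 and C5 are joined by the triple bond. C4 bears the trifluoromethyl group and C5 bears a methyl group. The two ends of the alkyne differ and the two ends of the diazo unit differ, so we have two orientations to consider.

One way of joining them is `COC(=O)[C:7](C)=[N+:9]=[N-:8].C[C:5]#[C:4]C(F)(F)F>>COC(=O)[C@@:7]1(C)[N:9]=[N:8][C:4](C(F)(F)F)=[C:5]1C`. We call this path 1: C7 bonds to C5 and N8 bonds to C4. The trifluoromethyl group ends up on the ring carbon next to N8, and the methyl group of the alkyne ends up on the ring carbon next to C7. The other way is `COC(=O)[C:7](C)=[N+:9]=[N-:8].C[C:5]#[C:4]C(F)(F)F>>COC(=O)[C@:7]1(C)[N:9]=[N:8][C:5](C)=[C:4]1C(F)(F)F`. On this path 2, C7 bonds to C4 and N8 bonds to C5. Now the trifluoromethyl group stands on the ring carbon next to C7, and the methyl group of the alkyne stands on the ring carbon next to N8. Either way two bonds form and a ring of five atoms closes, made of C7, N9, N8 and the two alkyne carbons. Either way C7 becomes a quaternary centre, with the methyl group, the ester group, N9 and one alkyne carbon around it. C7-N9 drops to a single bond, and the triple bond between C4 and C5 becomes a double bond.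

What would one expect from these structures alone? The forecaster reasoned that the largest lobe of the filled orbital of the dipole would sit on C7. It thought that the alkyne would be electron-poor and that the filled orbital of the dipole would pair with the empty orbital of the alkyne. It reasoned that the larger lobe of that empty orbital would sit on C5. The forecaster argued that path 1 would join these two atoms in a good match and that path 2 would be a mismatch. It also expected that the trifluoromethyl group would be costlier beside the quaternary centre at C7 in path 2 than beside N8 in path 1. The forecaster expected that path 1 would have the lower barrier.

The setting, unless another is named: electronic energy, ωB97M-V/def2-TZVP//B3LYP-D3(BJ)/def2-SVP, the gas phase, with a barrier measured from the separated molecules. As to the two barriers, the blind forecast that path 1 would have the lower barrier does not hold: the barrier in electronic energy above the separated molecules at ωB97M-V/def2-TZVP//B3LYP-D3(BJ)/def2-SVP in the gas phase on path 1, 15.3 kcal/mol, and that on path 2, 15.2 kcal/mol, are about the same.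

Now we follow each path to its transition state. In the calculation both transition states are s-trans at the carbonyl group on C7, and in both the reacting atoms form a ring of five atoms. The new bonds are what we want to look at there. Bond orders are Wiberg bond orders in the IAO basis, at B3LYP-D3(BJ)/def2-SVP.

Path 1 comes to its saddle point with 2.30 Å for C7-C5 and 2.19 Å for N8-C4 at the transition state of path 1. There C7-C5 has made 28% of its change in bond order, and N8-C4 has made 26% of its change in bond order. Turning to path 2, the optimised structure has 2.29 Å for C7-C4 and 2.23 Å for N8-C5 at the transition state of path 2. Here C7-C4 has made 28% of its change in bond order, and N8-C5 has made 26% of its change in bond order. The transition state is early in both paths.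

Now we set the two barriers side by side: the barrier in electronic energy above the separated molecules at ωB97M-V/def2-TZVP//B3LYP-D3(BJ)/def2-SVP in the gas phase of path 2 and that of path 1 lie 0.1 kcal/mol apart, which counts as about the same. Path 2 and path 1 lie too close to name a winner.

Beyond the saddle points stand the two ring products, and for these the reaction energy in electronic energy between the separate, relaxed molecules of the two sides at ωB97M-V/def2-TZVP//B3LYP-D3(BJ)/def2-SVP in the gas phase on path 2, -52.4 kcal/mol, is lower than that on path 1, -50.8 kcal/mol. Last, for the same two transition states, the barrier in electronic energy above the separated molecules at B3LYP-D3(BJ)/def2-SVP in the gas phase on path 1, 11.8 kcal/mol, is higher than that on path 2, 10.5 kcal/mol.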